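Let us start with the bonds at stake in `C[N:8](C)[CH:2](C)[CH3:7]>>C[N+:8](C)=[C-:2]C.[CH4:7]`: C7-H2 has to be made, and C2-H2 and C2-C7 have to be broken. The steps of one class all share one pattern of changing bonds between the same elements; in this step a carbon-hydrogen bond forms, a carbon-carbon bond breaks, a carbon-hydrogen bond breaks and a carbon-nitrogen single bond becomes a double bond; the members are steps that start from one molecule, taken from two public data sets and computed anew. For the class it counts which bonds change and which of them share an atom, nothing else in the molecule; no member has more than 10 non-hydrogen atoms.

What is the reactant? You have a tertiary amine, `C[CH:2]([CH3:7])[N:8](C)C`. Its nitrogen, N8, carries two methyl groups and the carbon C2. And what sits on C2? Four neighbours: N8, the hydrogen H2, the methyl carbon C7, and another methyl group that carries no label. Look closely at C7 and H2: you will see that both are attached to C2, and that the reactant has no bond between them. Which atom takes up the hydrogen? C7, which carries three hydrogens of its own. At the saddle point three of the four named atoms form a ring, C2, C7 and H2, and N8 lies outside that ring. What do you get at the product end? Two molecules. One is methane, `C`. The other is `C[C-:2]=[N+:8](C)C`, and here C2-N8 rises to a double bond. C2 now bears a formal negative charge and has the unlabelled methyl group as its one other neighbour, while N8 bears a formal positive charge.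

The two barriers are taken from the minimum at the reactant end of the path; one level serves throughout, B3LYP-D3(BJ)/def2-SVP, for geometries and harmonic frequencies too; free energies are for an ideal gas at 1 atm, 298.15 K; in this class one molecule passes through the saddle point. To reach a free energy of activation the electronic barrier is corrected for zero-point energy, for thermal enthalpy and, through minus the temperature times its change, for entropy. This step's barrier: 73.3 kcal/mol in electronic energy, 66.3 kcal/mol in free energy; the correction is -7.0 kcal/mol. 89 steps counted for the class: a median correction of -5.5 kcal/mol, four in five between -6.4 kcal/mol and -4.3 kcal/mol; this step's correction lies under that range. Taking 5.5 kcal/mol off the electronic barrier of each of these steps gave the one in free energy to within 1.2 kcal/mol in at least four cases in five: the margin to keep. Checked on this step itself: 67.8 kcal/mol from the rule, 66.3 kcal/mol from the calculation, a distance of 1.5 kcal/mol, outside the margin.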